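Before any energy, I look at what hangs on the carbons that have to react. In `[CH2:4]=[CH:9][C:2](=[CH2:3])C(F)(F)F` a trifluoromethyl group stands on C2, which also carries the methylene end C3. Its neighbour C9 bears a single hydrogen and joins the other methylene end, C4. In `[CH2:1]=[C:5](F)C=O` one carbon, C5, carries both a fluorine and a formyl group, and its double bond runs to the unsubstituted methylene C1. The reaction as drawn is `FC(F)(F)[C:2]([CH:9]=[CH2:4])=[CH2:3].O=C[C:5](F)=[CH2:1]>>O=C[C@:5]1(F)[CH2:4][CH:9]=[C:2](C(F)(F)F)[CH2:3][CH2:1]1`.

The step drawn here, read from left to right, is a Diels-Alder reaction.

Comparing the two sides, C4-C5 forms and C3-C1 forms, and these two new bonds close a six-membered ring in the product. C9-C2 rises to a double bond, so the trifluoromethyl group ends up on the ring alkene, while C5 keeps its fluorine and formyl group. C5-C1 drops to a single bond, and so do C2-C3 and C4-C9.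

The saddle point and the minima on both sides were optimised at B3LYP-D3(BJ)/def2-SVP, and each other level is a single point on those geometries. At the saddle point the reacting atoms form a ring of six atoms, and the arrangement is exo, with the formyl carbonyl s-cis to the C5-C1 double bond. How high is the barrier for these two partners? How much does that number change with the level chosen for the energy?

Unless something else is named, barriers are counted from the separated molecules and given in electronic energy, in the gas phase, at B3LYP-D3(BJ)/def2-SVP. Take B3LYP/6-31G(d) to begin with; the calculation says that from B3LYP-D3(BJ)/def2-SVP to B3LYP/6-31G(d)//B3LYP-D3(BJ)/def2-SVP the barrier, counted from the separated molecules, rises by 7.8 kcal/mol; both barriers are in electronic energy in the gas phase. Next comes PBE0-D3(BJ)/def2-SVP, and in this computed comparison from B3LYP-D3(BJ)/def2-SVP to PBE0-D3(BJ)/def2-SVP//B3LYP-D3(BJ)/def2-SVP the barrier, counted from the separated molecules, falls by 1.7 kcal/mol; both barriers are in electronic energy in the gas phase.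

Now for the barriers themselves, in the same order of levels. In the calculation, the barrier in electronic energy above the separated molecules in the gas phase, always with the saddle point and the minima on both sides as optimised at B3LYP-D3(BJ)/def2-SVP, comes to 8.7 kcal/mol at B3LYP-D3(BJ)/def2-SVP, 16.5 kcal/mol at B3LYP/6-31G(d) and 7.0 kcal/mol at PBE0-D3(BJ)/def2-SVP.

The reaction energies come in that order too. Closing the ring comes with a -50.8 kcal/mol reaction energy between the separate, relaxed molecules of the two sides, in electronic energy at B3LYP-D3(BJ)/def2-SVP in the gas phase. Next stands a -43.9 kcal/mol reaction energy between the separate, relaxed molecules of the two sides, in electronic energy at B3LYP/6-31G(d)//B3LYP-D3(BJ)/def2-SVP in the gas phase. Then comes a -60.8 kcal/mol reaction energy between the separate, relaxed molecules of the two sides, in electronic energy at PBE0-D3(BJ)/def2-SVP//B3LYP-D3(BJ)/def2-SVP in the gas phase.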